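Look at `C[c:5]1[n:1][n:4][cH:2][n:3][n:7]1`: a methyl group sits on C5 and a hydrogen on C2. That ring has six members, four of them nitrogen. Now turn to the alkene `CC(C)/[CH:10]=[CH:11]/C`, where C10 carries an isopropyl group and C11 a methyl group. Which atoms meet? Here is the whole step: `C[c:5]1[n:1][n:4][cH:2][n:3][n:7]1.CC(C)/[CH:10]=[CH:11]/C>>CC(C)[C@@H:10]1[C@@:5]2(C)[N:1]=[N:4][C@H:2]([N:3]=[N:7]2)[C@H:11]1C`. As drawn, from left to right, this step is a Diels-Alder reaction of an azine with an alkene. You can read the changes off the drawing: C5-C10 forms, C2-C11 forms, C10-C11 drops to a single bond, and N1-N4 and N7-N3 each rise to a double bond. Notice that C5, with its methyl group, meets C10, with its isopropyl group, while C2, with its hydrogen, meets C11.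

What barrier would you expect from these groups alone? The forecaster reasoned that electrons should flow from the alkene into the ring. It judged that two alkyl groups on the alkene would give that flow only a mild push. It expected the methyl group on C5 to make the ring a poorer partner. The forecaster thought that the pairing of C5 with C10 would put two alkyl groups in each other's way. It also reasoned that an internal alkene would be a sluggish partner. The forecaster concluded that all of these factors would push the barrier upward. And the far end of the step? The forecaster reasoned that two new single bonds would replace one double bond and part of the ring's stabilisation, but that tally is mistaken: the ring loses a π bond of its own and all of its aromaticity. It expected the adduct to lie below the separated partners by somewhat less than unhindered partners would.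

Let us fix the terms: what follows is electronic energy at ωB97M-V/def2-TZVP on geometries from B3LYP-D3(BJ)/def2-SVP in the gas phase wherever nothing else is named, with each barrier counted from the separated molecules. How high is the climb, then? The calculation arrives at a barrier of 15.3 kcal/mol in electronic energy above the separated molecules at ωB97M-V/def2-TZVP//B3LYP-D3(BJ)/def2-SVP in the gas phase. The blind forecast of 27.0 kcal/mol for the barrier in electronic energy above the separated molecules at ωB97M-V/def2-TZVP//B3LYP-D3(BJ)/def2-SVP in the gas phase was 11.7 kcal/mol too high.

But from where do you count? The separated molecules are one zero, and the complex of the two partners is another. That second zero gives a barrier of 21.1 kcal/mol in electronic energy above the complex of the two partners at ωB97M-V/def2-TZVP//B3LYP-D3(BJ)/def2-SVP in the gas phase. How far apart do the two zeros lie? Counted from the complex of the two partners the barrier in electronic energy at B3LYP-D3(BJ)/def2-SVP in the gas phase is 8.6 kcal/mol higher than counted from the separated molecules. Keep basis-set superposition in mind: with a double-zeta basis, partners that sit close use each other's basis functions, so the complex and the saddle point both come out a few kcal/mol too low relative to the separated molecules.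

Now hold the geometries fixed and change the method. The barrier in electronic energy above the separated molecules in the gas phase, always with the saddle point and the minima on both sides as optimised at B3LYP-D3(BJ)/def2-SVP, comes to 10.8 kcal/mol at B3LYP-D3(BJ)/def2-SVP, 10.9 kcal/mol at M06-2X/6-31G(d), 15.0 kcal/mol at M06-2X/def2-TZVP, 7.5 kcal/mol at PBE0-D3(BJ)/def2-SVP and 15.3 kcal/mol at ωB97M-V/def2-TZVP. You can also read each of these as a shift from the level of the geometries. Set against B3LYP-D3(BJ)/def2-SVP, M06-2X/6-31G(d)//B3LYP-D3(BJ)/def2-SVP moves the barrier, counted from the separated molecules, by 0.1 kcal/mol, which counts as about the same, both in electronic energy in the gas phase. Next, set against B3LYP-D3(BJ)/def2-SVP, M06-2X/def2-TZVP//B3LYP-D3(BJ)/def2-SVP raises the barrier, counted from the separated molecules, by 4.2 kcal/mol, both in electronic energy in the gas phase. Then, set against B3LYP-D3(BJ)/def2-SVP, PBE0-D3(BJ)/def2-SVP//B3LYP-D3(BJ)/def2-SVP lowers the barrier, counted from the separated molecules, by 3.3 kcal/mol, both in electronic energy in the gas phase.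

What about the surrounding medium? Take the polar continuum models in turn. Going from the gas phase to a conductor-like polarizable continuum model of acetonitrile at B3LYP-D3(BJ)/def2-SVP, in electronic energy, moves the barrier, counted from the separated molecules, by 1.0 kcal/mol, which counts as about the same. Beside it, going from the gas phase to the SMD (solvation model based on density) continuum model of acetonitrile at B3LYP-D3(BJ)/def2-SVP, in electronic energy, raises the barrier, counted from the separated molecules, by 1.3 kcal/mol. Now the two models of the other solvent. Going from the gas phase to a conductor-like polarizable continuum model of toluene at B3LYP-D3(BJ)/def2-SVP, in electronic energy, moves the barrier, counted from the separated molecules, by 0.4 kcal/mol, which counts as about the same. Beside it, going from the gas phase to the SMD (solvation model based on density) continuum model of toluene at B3LYP-D3(BJ)/def2-SVP, in electronic energy, raises the barrier, counted from the separated molecules, by 3.0 kcal/mol.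

Where does the step lead? The path shows a -19.1 kcal/mol reaction energy in electronic energy between the minima at the two ends of the path at ωB97M-V/def2-TZVP//B3LYP-D3(BJ)/def2-SVP in the gas phase. The step has a -13.0 kcal/mol reaction energy in electronic energy between the minima at the two ends of the path at B3LYP-D3(BJ)/def2-SVP in the gas phase. The molecules show a -24.9 kcal/mol reaction energy in electronic energy between the separate, relaxed molecules of the two sides at ωB97M-V/def2-TZVP//B3LYP-D3(BJ)/def2-SVP in the gas phase. The blind forecast of -16.0 kcal/mol for the reaction energy in electronic energy between the separate, relaxed molecules of the two sides at ωB97M-V/def2-TZVP//B3LYP-D3(BJ)/def2-SVP in the gas phase was 8.9 kcal/mol too high.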